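`c1ccc([N-:1][N+:3]#[CH:9])cc1.FC(F)(F)[N:7]=[CH2:2]`

Two bonds have to be made, C9-N7 and N1-C2, in `c1ccc([N-:1][N+:3]#[CH:9])cc1.FC(F)(F)[N:7]=[CH2:2]>>FC(F)(F)[N:7]1[CH:9]=[N:3][N:1](c2ccccc2)[CH2:2]1`. As drawn, from left to right, this step is a 1,3-dipolar cycloaddition of a nitrile imine to an imine. Nothing in the drawing has to break outright, yet C9-N3 is drawn triple on the left and double on the right, and N7-C2 is drawn double on the left and single on the right. Look closely at who carries what. On the left, N1 bears the phenyl ring and a formal negative charge, N3 bears a formal positive charge, and C9 is a terminal carbon with one hydrogen. In the other partner, N7 bears the trifluoromethyl group and C2 is a methylene end. The pairing is crosswise: the terminal carbon C9 goes to the nitrogen N7, and the negatively charged nitrogen N1 goes to the methylene carbon C2. On the right, the formal charges are gone and a ring of five atoms stands, running N7, C9, N3, N1, C2 and back to N7. The phenyl ring stays on N1 and the trifluoromethyl group stays on N7.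

A drawing says nothing on the path. The terms of the numbers come next. Unless something else is named, an energy here is an electronic energy at B3LYP-D3(BJ)/def2-SVP in the gas phase, and a barrier is counted from the complex of the two partners. The bond orders are of Wiberg's kind, in the IAO basis and the charges are IAO charges. The path runs in one stage.

Where does the transition state lie? The transition state lies at 35% of the stretch of the path in which the bonds change. What do C9-N7 and N1-C2 measure at that point, and where does the energy stand? 35% into the stretch of the path in which the bonds change, the electronic energy at B3LYP-D3(BJ)/def2-SVP in the gas phase stands at 6.0 kcal/mol above the complex of the two partners; C9-N7 is 2.24 Å long (bond order 0.23), N1-C2 is 2.26 Å long (0.26). How high, then, is the climb? The climb comes out as a barrier of 6.0 kcal/mol in electronic energy above the complex of the two partners at B3LYP-D3(BJ)/def2-SVP in the gas phase. What does a second level give for the same climb? It gives a barrier of 7.0 kcal/mol in electronic energy above the complex of the two partners at ωB97M-V/def2-TZVP//B3LYP-D3(BJ)/def2-SVP in the gas phase. How far have the two forming bonds come, judged by their bond orders at the transition state? The two forming bonds have made 23% of their change in bond order at the transition state, on average: by that measure (under 40% early, over 60% late) it is early; where it lies on the way, in per cent of the stretch, is another measure.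

How do C9-N7 and N1-C2 stand towards the close of the stretch? 97% into the stretch of the path in which the bonds change, the electronic energy at B3LYP-D3(BJ)/def2-SVP in the gas phase stands at 42.5 kcal/mol below the complex of the two partners; C9-N7 is 1.45 Å long (bond order 0.99), N1-C2 is 1.55 Å long (0.92). The point at 97% of that stretch is not the path's end: its energy stands 12.9 kcal/mol above the minimum at the product end of the path. The calculation finds a reaction energy in electronic energy between the minima at the two ends of the path at B3LYP-D3(BJ)/def2-SVP in the gas phase that comes to -55.4 kcal/mol.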